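The forecaster could see the drawn structures, the list of bonds that change, and the level and medium at which the answer was wanted. It could see no energy, no length and no bond order from the calculation.

What do the structures say? The reactant is `C[C:4](C)([NH2:2])[CH2:3][CH:1]=O`. C4 bears two methyl groups and the amino nitrogen N2, and it is joined through the methylene carbon C3 to the aldehyde carbon C1. The products are `C[C:4](C)=[CH2:3]` and `O=[CH:1][NH2:2]`. N2-C1 forms, while C3-C1 breaks and C4-N2 breaks. C4-C3 rises to a double bond. The reacting atoms N2, C1, C3 and C4 close a ring of four atoms at the transition state.

How high should the barrier be? The forecaster reasoned that a ring this small would let the orbitals align only poorly, so that the step should be costly. It thought that polar character would soften the cost. The forecaster pictured the nitrogen lone pair attacking the carbonyl carbon, and it reasoned that the doubly methylated C4 could carry positive charge as its bond to nitrogen gives way. The forecaster argued that two sigma bonds break while only one sigma bond and one pi bond form, so the barrier was expected to stay high in spite of these aids.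

How long should the breaking bonds be at the saddle point? Both were expected to be stretched but still present. The forecaster thought that C4-N2 would be the more stretched of the two, since its breaking should be helped by the cationic character at C4.

Where on the path should the saddle point lie? The forecaster judged that bond making and bond breaking would be roughly balanced and that the reaction energy should be close to zero, so it guessed a central transition state.

Now the geometry of the optimised structures. The bond between the methylene carbon and the aldehyde carbon starts as C3-C1 at 1.51 Å at the reactant end of the path, and the saddle point has C3-C1 at 1.79 Å at the transition state. The forecast of 2.05 Å for C3-C1 is 0.26 Å longer than the calculated value.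

The bond from the quaternary carbon to nitrogen comes next. The reactant minimum has C4-N2 at 1.47 Å at the reactant end of the path, and in the four-membered arrangement the calculation finds C4-N2 at 2.05 Å at the transition state. On this length, the forecast of 2.10 Å for C4-N2 is 0.05 Å longer than the calculated value and counts as a hit.

The new bond is still to be placed. The same structure shows N2-C1 at 1.54 Å, and formamide ends with N2-C1 at 1.36 Å at the product end of the path.

How far has each bond come? A word on the measure: the charges are IAO charges and the bond orders are of Wiberg's kind, in the IAO basis, at B3LYP-D3(BJ)/def2-SVP. By it, N2-C1 stands at 66% of its change in bond order at the transition state, and C4-N2 stands at 62% of its change in bond order. For the carbon-carbon bond that breaks, C3-C1 stands at 38% of its change in bond order. The three forming and breaking bonds have made 55% of their change in bond order on average. As to the place of the saddle point on the path, the blind forecast that the transition state would be central holds: the saddle point is central.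

What does the step cost? For the convention, energies are given in electronic energy at M06-2X/def2-TZVP//B3LYP-D3(BJ)/def2-SVP in the gas phase, unless something else is named, and a barrier is counted from the minimum at the reactant end of the path. The two ends of the path are separated by a 1.2 kcal/mol reaction energy in electronic energy between the minima at the two ends of the path at M06-2X/def2-TZVP//B3LYP-D3(BJ)/def2-SVP in the gas phase. Between them the molecule has to cross a 58.4 kcal/mol barrier in electronic energy above the minimum at the reactant end of the path at M06-2X/def2-TZVP//B3LYP-D3(BJ)/def2-SVP in the gas phase. The blind forecast of 52.0 kcal/mol for the barrier in electronic energy above the minimum at the reactant end of the path at M06-2X/def2-TZVP//B3LYP-D3(BJ)/def2-SVP in the gas phase lies 6.4 kcal/mol under the calculated value.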